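`N#Cc1cccc([C@@H:7]2[CH:4]=[CH:8][CH2:1][S:9]2(=O)=O)c1>>N#Cc1cccc(/[CH:7]=[CH:4]/[CH:8]=[CH2:1])c1.O=[S:9]=O`

`CC(C)(C)[C@@H:7]1[CH:4]=[CH:8][CH2:1][S:9]1(=O)=O>>CC(C)(C)/[CH:7]=[CH:4]/[CH:8]=[CH2:1].O=[S:9]=O`

The two reactions drawn here belong to one class: read from left to right, each is a cheletropic loss of sulfur dioxide from a 3-sulfolene to a diene.

The single change between the two structures is the group on C7: the 3-cyanophenyl member carries a benzene ring there, with a cyano group meta to the ring carbon attached to C7, and the tert-butyl member carries a quaternary carbon bearing three methyl groups. Everything else in the two reactants is drawn alike. Each reactant is a five-membered ring of four carbons and one sulfur, with two oxygen atoms double-bonded to the sulfur and one carbon-carbon double bond in the ring. Around the ring the atoms run C7, C4, C8, C1, S9. C7 holds the changed group and one hydrogen and is a stereocentre; C1 is a methylene. In both reactions C7-S9 breaks and C1-S9 breaks, and no bond forms between atoms that were apart. C4-C8 drops to a single bond, C7-C4 rises to a double bond and C8-C1 rises to a double bond. The changed group stands directly on C7, an atom that loses its bond to sulfur, and none of the group's own bonds changes as drawn. Each reaction gives two products: sulfur dioxide, holding S9 and its two oxygen atoms, and an open-chain diene whose carbon chain runs C7, C4, C8, C1, with the group on C7, a trans double bond between C7 and C4, and a terminal methylene at C1.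

Two barriers that lie 1.0 kcal/mol or less apart count as too close to call; each structure is the one optimised in the gas phase, with the solvent model added by a single-point calculation; either member's barrier starts from the reactant at its lowest located minimum; the kind of energy and the level stay the same throughout: electronic energy, at B3LYP-D3(BJ)/def2-SVP. In the gas phase the calculation gives 16.2 kcal/mol for the 3-cyanophenyl member and 18.3 kcal/mol for the tert-butyl member; the 3-cyanophenyl member's is the lower by 2.1 kcal/mol. In a conductor-like polarizable continuum model of acetonitrile one finds a barrier of 17.3 kcal/mol for the 3-cyanophenyl member and of 19.1 kcal/mol for the tert-butyl member: the two lie 1.8 kcal/mol apart, and the 3-cyanophenyl member has the lower barrier. Going from the gas phase to the conductor-like model of acetonitrile, the barrier of the 3-cyanophenyl member moves by +1.1 kcal/mol, that of the tert-butyl member by +0.8 kcal/mol: the gap (the tert-butyl member's barrier less the 3-cyanophenyl member's) goes from +2.1 kcal/mol to +1.8 kcal/mol and so moves by 0.3 kcal/mol. Across 438 counted pairs of 294 reactions in this class, by size, the median move is 0.9 kcal/mol for a barrier and 0.7 kcal/mol for a gap, and eight gaps of ten move by 1.4 kcal/mol or less; of the 266 pairs whose gap is called in the gas phase, the order in the conductor-like model of acetonitrile is the same in 214, the reverse in 1 and too close to call in 51; this pair is among those counted. Should a further pair of this class come up, the gap in the conductor-like model of acetonitrile is usually found within 1.4 kcal/mol of the gap in the gas phase; a single barrier moves further, though by less than twice as much: 0.9 kcal/mol in the median against 0.7 kcal/mol; none of these numbers says how accurate the continuum model is. Here the gap moves by 0.3 kcal/mol, which is within the allowance of 1.4 kcal/mol; the 3-cyanophenyl member has the lower barrier in the gas phase and in the conductor-like model of acetonitrile alike: the order holds.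

How often such an estimate holds was counted on some computed cases of the class; for further cases it may hold less often.

Outside that comparison, on the same geometries, the more reliable ωB97M-V/def2-TZVP gives gas-phase barriers of 29.8 kcal/mol for the 3-cyanophenyl member and 31.0 kcal/mol for the tert-butyl member.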